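`C[N+:1](C)([CH2:2][C:5](C(F)F)=[CH2:4])[O-:3]>>C[N:1](C)[O:3][CH2:4][C:5](C(F)F)=[CH2:2]`

`CCC(=O)[C:5](=[CH2:4])[CH2:2][N+:1](C)(C)[O-:3]>>CCC(=O)[C:5]([CH2:4][O:3][N:1](C)C)=[CH2:2]`

The two reactions drawn here belong to one class: read from left to right, each is a [2,3]-Meisenheimer rearrangement of an allylic amine oxide.

The two structures differ at a single position: C5 carries a difluoromethyl group in the difluoromethyl member and a propanoyl group in the propanoyl member. The propanoyl group is joined to C5 through its carbonyl carbon, and the difluoromethyl group through the carbon that bears both fluorines. Each reactant is an amine oxide. Its nitrogen, N1, has a formal positive charge and carries two methyl groups, the oxygen O3 with its formal negative charge, and the methylene carbon C2. C2 is joined to C5, and a double bond links C5 to the terminal methylene carbon C4. The atoms O3, N1, C2, C5 and C4 thus make an open chain of five atoms. In both reactions, C4-O3 forms and C2-N1 breaks. As drawn, C4-C5 drops to a single bond and C5-C2 rises to a double bond. The varied group stands on C5, an atom that belongs to neither C4-O3 nor C2-N1 and is bonded directly to both C2 and C4. In each product, N1 is a neutral nitrogen with its two methyl groups, bonded to O3. O3 is bonded to C4, and C2 is the terminal methylene carbon on C5, which still carries the varied group.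

Which barrier is the lower is said only for gaps over 1.0 kcal/mol; a barrier means, for both members, the height above the reactant at its lowest located minimum; the numbers compared are electronic energies in the gas phase; one set of geometries, from B3LYP-D3(BJ)/def2-SVP, serves both levels.

At B3LYP/def2-SVP one finds a barrier of 12.7 kcal/mol for the difluoromethyl member and of 11.1 kcal/mol for the propanoyl member; between the two lies a gap of 1.6 kcal/mol, the propanoyl member being the lower.

The difluoromethyl member comes to a barrier of 12.3 kcal/mol at B3LYP-D3(BJ)/def2-SVP, the propanoyl member to one of 10.0 kcal/mol; the propanoyl member's is the lower by 2.3 kcal/mol.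

Going from B3LYP/def2-SVP to B3LYP-D3(BJ)/def2-SVP, the barrier of the difluoromethyl member moves by -0.4 kcal/mol, that of the propanoyl member by -1.1 kcal/mol: the gap (the propanoyl member's barrier less the difluoromethyl member's) goes from -1.6 kcal/mol to -2.3 kcal/mol and so moves by 0.7 kcal/mol.

For the 196 pairs counted in this class, which 103 reactions make up, a gap moves by 0.4 kcal/mol in the median where a barrier moves by 0.6 kcal/mol (sizes alone), and by 0.7 kcal/mol or less in eight pairs of ten; of the 123 pairs with a called gap at B3LYP/def2-SVP the order is the same at B3LYP-D3(BJ)/def2-SVP for 101, the other way round for none and too close to call for 22; this pair is among those counted.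

For a further pair of this class, carry the gap over from B3LYP/def2-SVP to B3LYP-D3(BJ)/def2-SVP unchanged and allow 0.7 kcal/mol, which covers eight cases of ten; a barrier by itself moves by 0.6 kcal/mol in the median, more than a gap (0.4 kcal/mol) but less than twice as far; these numbers leave aside how near either level comes to the truth.

This pair's gap moves by 0.7 kcal/mol, within the allowance of 0.7 kcal/mol; the pair's order holds: the propanoyl member has the lower barrier at B3LYP/def2-SVP and at B3LYP-D3(BJ)/def2-SVP.

How often such an estimate holds was counted on some computed cases of the class; for further cases it may hold less often.

On the same geometries the more reliable ωB97M-V/def2-TZVP gives barriers of 22.2 kcal/mol for the difluoromethyl member and 17.3 kcal/mol for the propanoyl member.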